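Two new bonds close the ring between `COC(=O)[N-:9][N+:4](C)=[CH2:2]` and `C[CH:1]=[CH2:8]`: C2, the methylene end of the one molecule, bonds to one alkene carbon, and N9, the nitrogen with the methoxycarbonyl group, bonds to the other. In the same step C2-N4 drops to a single bond and C1-C8 drops to a single bond. N4 keeps its methyl group and stays joined to N9. The product is a five-membered ring with two neighbouring nitrogens. The two alkene carbons differ: C1 carries the methyl group and C8 is a methylene end. Two pairings therefore exist. In the one, written `COC(=O)[N-:9][N+:4](C)=[CH2:2].C[CH:1]=[CH2:8]>>COC(=O)[N:9]1[N:4](C)[CH2:2][C@@H:1](C)[CH2:8]1`, C2-C1 and N9-C8 are the new bonds, and the substituted carbon stands at carbon in `COC(=O)N1C[C@H](C)CN1C`. In the other, written `COC(=O)[N-:9][N+:4](C)=[CH2:2].C[CH:1]=[CH2:8]>>COC(=O)[N:9]1[N:4](C)[CH2:2][CH2:8][C@H:1]1C`, C2-C8 and N9-C1 are the new bonds, and the substituted carbon stands at nitrogen in `COC(=O)[N:9]1[C@H:1](C)[CH2:8][CH2:2][N:4]1C`. Each pairing has an endo and an exo transition state, with the same bonds changing under both names. The four paths are thus called endo substituted carbon at carbon, endo substituted carbon at nitrogen, exo substituted carbon at nitrogen and exo substituted carbon at carbon. How far have the new bonds come at each transition state? How high is each barrier over a common zero? Do the two shapes of one pairing differ in barrier, and do the two pairings differ in reaction energy? By bond order is meant the Wiberg bond order in the IAO basis, at B3LYP-D3(BJ)/def2-SVP. Take the pairing with the substituted carbon at carbon and the endo shape: the saddle point shows 2.26 Å for C2-C1 and 2.26 Å for N9-C8 at the transition state of the endo substituted carbon at carbon path. Of its two new bonds, C2-C1 stands at 34% of its change in bond order, and N9-C8 stands at 29% of its change in bond order. With the other pairing and the endo shape again, the optimised structure has 2.24 Å for C2-C8 and 2.33 Å for N9-C1 at the transition state of the endo substituted carbon at nitrogen path. Here C2-C8 stands at 35% of its change in bond order, and N9-C1 stands at 26% of its change in bond order. The same pairing with the exo shape gives 2.25 Å for C2-C8 and 2.33 Å for N9-C1 at the transition state of the exo substituted carbon at nitrogen path. In this structure C2-C8 stands at 34% of its change in bond order, and N9-C1 stands at 25% of its change in bond order. The remaining path keeps the exo shape and shows 2.28 Å for C2-C1 and 2.26 Å for N9-C8 at the transition state of the exo substituted carbon at carbon path. There C2-C1 stands at 33% of its change in bond order, and N9-C8 stands at 29% of its change in bond order. Reading the four structures side by side, the transition state is early in all four paths. How high, then, are the barriers? Barriers are counted from the separated molecules; unless something else is named they are given in electronic energy, in the gas phase, at ωB97M-V/def2-TZVP//B3LYP-D3(BJ)/def2-SVP. The calculation places the four paths in rising order of the barrier in electronic energy above the separated molecules at ωB97M-V/def2-TZVP//B3LYP-D3(BJ)/def2-SVP in the gas phase: the exo substituted carbon at nitrogen path, 4.8 kcal/mol; the endo substituted carbon at nitrogen path, 6.5 kcal/mol; the exo substituted carbon at carbon path, 7.8 kcal/mol, and the endo substituted carbon at carbon path, 8.6 kcal/mol, about the same. On the question of shape, the exo substituted carbon at nitrogen path is favoured over the endo substituted carbon at nitrogen path, of the paths computed. In figures, the barrier in electronic energy above the separated molecules at ωB97M-V/def2-TZVP//B3LYP-D3(BJ)/def2-SVP in the gas phase of the exo substituted carbon at nitrogen path lies 1.7 kcal/mol below that of the endo substituted carbon at nitrogen path. Across the two pairings, the barrier in electronic energy above the separated molecules at ωB97M-V/def2-TZVP//B3LYP-D3(BJ)/def2-SVP in the gas phase of the exo substituted carbon at nitrogen path lies 3.0 kcal/mol below that of the exo substituted carbon at carbon path. Beside the remaining path, the barrier in electronic energy above the separated molecules at ωB97M-V/def2-TZVP//B3LYP-D3(BJ)/def2-SVP in the gas phase of the exo substituted carbon at nitrogen path lies 3.8 kcal/mol below that of the endo substituted carbon at carbon path. The series as a whole covers a range of 3.8 kcal/mol between the lowest and the highest value of the barrier in electronic energy above the separated molecules at ωB97M-V/def2-TZVP//B3LYP-D3(BJ)/def2-SVP in the gas phase in the series. Turning from saddle points to products, the four paths stand in rising order of the reaction energy in electronic energy between the separate, relaxed molecules of the two sides at ωB97M-V/def2-TZVP//B3LYP-D3(BJ)/def2-SVP in the gas phase: the endo substituted carbon at nitrogen path, -52.6 kcal/mol, and the exo substituted carbon at nitrogen path, -52.6 kcal/mol, and the endo substituted carbon at carbon path, -51.6 kcal/mol, and the exo substituted carbon at carbon path, -51.6 kcal/mol, about the same. A second set of energies accompanies the same four structures. It holds a barrier on the endo substituted carbon at carbon path of 3.0 kcal/mol in electronic energy above the separated molecules at B3LYP-D3(BJ)/def2-SVP in the gas phase. Beside it stands a barrier on the endo substituted carbon at nitrogen path of 0.7 kcal/mol in electronic energy above the separated molecules at B3LYP-D3(BJ)/def2-SVP in the gas phase. Next comes a barrier on the exo substituted carbon at nitrogen path of -0.7 kcal/mol in electronic energy above the separated molecules at B3LYP-D3(BJ)/def2-SVP in the gas phase. The set is completed by a barrier on the exo substituted carbon at carbon path of 2.6 kcal/mol in electronic energy above the separated molecules at B3LYP-D3(BJ)/def2-SVP in the gas phase.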